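Can you walk me through this reaction along its path, from one end to the other?

Gladly. We begin with the drawing itself, reading it from left to right: `C[C:6](/[CH:5]=[C:2](/C1CC1)[CH:8]=[CH2:4])=[C:9]=O>>C[C:6]1=[CH:5][C:2](C2CC2)=[CH:8][CH2:4][C:9]1=O`.

Take the left side atom by atom. C9 is the central carbon of the ketene group: it holds the oxygen on one side and stands double-bonded to C6 on the other. C6 carries a methyl group and is joined by a single bond to C5. C5 bears one hydrogen and is double-bonded to C2. C2 carries a cyclopropyl group and is joined by a single bond to C8. C8 bears one hydrogen and is double-bonded to C4, which is a methylene end.

As drawn, from left to right, this step is a six-electron ring closure of a dienylketene to a cyclohexa-2,4-dienone.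

Now compare the right side with the left. The chain has become a ring of six atoms. The new bond is C9-C4. Around it the drawing shifts the double bonds: C6-C5 rises to a double bond, and so does C2-C8, while C9-C6, C5-C2 and C8-C4 each drop to a single bond. The oxygen stays on C9, as the carbonyl group of the ring. C6 keeps its methyl group and C2 keeps its cyclopropyl group, and both atoms now stand in the ring. No hydrogen changes place between the two sides.

The drawing stops there. Everything from here on comes from the calculation, and one convention holds throughout: read every energy as electronic energy at B3LYP-D3(BJ)/def2-SVP in the gas phase unless the sentence names something else, and every barrier as measured from the minimum at the reactant end of the path. Also, by bond order is meant the Wiberg bond order in the IAO basis.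

The atoms to watch are C9 and C4, the two ends of the new bond. The point at 25% of the stretch of the path in which the bonds change has an electronic energy at B3LYP-D3(BJ)/def2-SVP in the gas phase of 5.7 kcal/mol above the minimum at the reactant end of the path, with 2.37 Å for C9-C4 (bond order 0.15).

Where does the transition state lie? The transition state is reached at 39% of the stretch of the path in which the bonds change.

How high does it stand? The calculation gives a barrier above the minimum at the reactant end of the path, in electronic energy at B3LYP-D3(BJ)/def2-SVP in the gas phase that comes to 6.7 kcal/mol. Beside that figure stands a barrier above the minimum at the reactant end of the path, in electronic energy at ωB97M-V/def2-TZVP//B3LYP-D3(BJ)/def2-SVP in the gas phase that comes to 10.5 kcal/mol.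

How far has C9-C4 come at that transition state? At the transition state the forming bond stands at 26% of its change in bond order; under 40% counts as early and over 60% as late, so it is early; the per cent of the stretch measures something else, the place on the way.

And where does C9-C4 reach the midpoint of its change? C9-C4 reaches half of its change at 55% of the stretch of the path in which the bonds change. Along the path the bonds change in one stage.

Look once more at C9 and C4: the point at 100% of the stretch of the path in which the bonds change has an electronic energy at B3LYP-D3(BJ)/def2-SVP in the gas phase of 24.3 kcal/mol below the minimum at the reactant end of the path, with 1.61 Å for C9-C4 (bond order 0.93).

The point at 100% of that stretch is not the path's end: its energy stands 10.4 kcal/mol above the minimum at the product end of the path. The step as a whole comes out with a reaction energy between the minima at the two ends of the path, in electronic energy at B3LYP-D3(BJ)/def2-SVP in the gas phase that comes to -34.7 kcal/mol.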